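A hydroxyl group on the carbonyl carbon of one molecule; an amino group on the carbon and a methyl group on the nitrogen of the other molecule's carbon-nitrogen double bond: `O[CH:4]=[O:8].C/[N:9]=[CH:7]\N>>C[N:9]1[C@@H:4](O)[O:8][C@@H:7]1N`. In this step a carbon-nitrogen bond forms, a carbon-oxygen bond forms, a carbon-nitrogen double bond becomes a single bond and a carbon-oxygen double bond becomes a single bond; the steps of its class, steps that start from two molecules, taken from a public data set and computed anew, all share this pattern of bonds between the same elements. In the steps of one class the same bonds change and the same ones share an atom; the members have at most 9 non-hydrogen atoms.

Now the atoms, for my own reference. The molecule on the left is formic acid: C4 is its one carbon, with a hydrogen and the hydroxyl group on it and a double bond to O8. The molecule on the right is a formamidine with the methyl group on N9: C7 holds a hydrogen and the amino group and is double-bonded to N9, and the methyl and amino groups are drawn on the same side of that double bond. Watch the pairing of the ends. N9-C4 forms, nitrogen of the formamidine to carbon of the acid, and C7-O8 forms, oxygen of the acid to carbon of the formamidine. C4-O8 drops to a single bond, and C7-N9 drops to a single bond. At the transition state the reacting atoms form a ring of four atoms. New in the product is a four-membered ring: C4 now bears N9, O8, the hydroxyl group and a hydrogen, and C7 bears O8, N9, the amino group and a hydrogen. Both carbons are drawn as stereocentres.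

In this class two molecules meet at the saddle point; level, geometries and harmonic frequencies: B3LYP-D3(BJ)/def2-SVP; ideal gases, 298.15 K, 1 atm each; barriers count from the separated molecules. A Gibbs free energy of activation adds to the electronic barrier the changes in zero-point energy, thermal enthalpy and, times minus the temperature, entropy. +15.0 kcal/mol: that is the correction of this step, whose barrier is 33.2 kcal/mol in electronic energy and 48.2 kcal/mol in free energy. Two molecules become one unit at the saddle point, so free motion turns into vibration: the entropy term alone comes to +13.9 kcal/mol. Four in five of 46 counted steps of the class show a correction from +12.8 kcal/mol to +15.1 kcal/mol, median +14.1 kcal/mol; this step's correction lies inside that range. With only the electronic barrier of a further step in hand: add 14.1 kcal/mol, keep 1.3 kcal/mol as margin; at least four of five counted steps lay inside. The rule's answer for this step is 47.3 kcal/mol, the calculated barrier 48.2 kcal/mol; they part by 0.9 kcal/mol: inside the margin.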